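`FC(F)(F)[C:6]#[N+:7][S-:3].CO[C:4]1=[CH:5]CCCC1=O>>CO[C@:4]12C(=O)CCC[C@H:5]1[C:6](C(F)(F)F)=[N:7][S:3]2`

`FC(F)(F)[C:6]#[N+:7][S-:3].C[C:4]1=[CH:5]CCCC1=O>>C[C@@:4]12C(=O)CCC[C@@H:5]1[C:6](C(F)(F)F)=[N:7][S:3]2`

One class holds both reactions shown: taken from left to right as drawn, either one is a 1,3-dipolar cycloaddition of a nitrile sulfide to an alkene.

The single change between the two structures is the group on C4: a methoxy group in the methoxy member, a methyl group in the methyl member. On the left-hand side of each reaction stand two separate molecules. One is present in both reactions: a nitrile sulfide, an open chain of C6, N7 and S3 with a triple bond C6-N7, a formal positive charge on N7, a formal negative charge on S3 and a trifluoromethyl group on C6. The other is a six-membered ring ketone whose ring holds the double bond C4-C5, with C4 bonded to the carbonyl carbon and C5 carrying one hydrogen. On the right-hand side of each reaction stands one molecule with two fused rings: the six-membered carbon ring shares C4 and C5 with a new five-membered ring of C4, S3, N7, C6 and C5. Two bonds form, C6-C5 and S3-C4. None of the bonds between labelled atoms is gone; C5-C4 drops to a single bond, C6-N7 drops to a double bond, and the formal charges on N7 and S3 vanish. The changed group stands directly on a reacting atom on both sides. On the left-hand side C4 is an alkene carbon; on the right-hand side C4 is a ring-fusion carbon, bonded to S3, the group, C5 and the carbonyl carbon.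

What is compared throughout is the reaction energy at B3LYP-D3(BJ)/def2-SVP in the gas phase; one definition serves both members: right-hand side less left-hand side, taken between the separate, relaxed molecules of the two sides; reactants and products keep the structures optimised at B3LYP-D3(BJ)/def2-SVP, where their harmonic frequencies are computed as well; lower means more negative or less positive, and a lower member is named only where the two differ by more than 1.0 kcal/mol; each free energy is that of ideal gases at 1 atm and 298.15 K; where two molecules become one, the free motion of two is traded for vibration in one, and the entropy so lost puts the reaction energy in free energy above the electronic one. The methoxy member's reaction energy in electronic energy amounts to -49.4 kcal/mol, the methyl member's to -48.4 kcal/mol; with a difference of 1.0 kcal/mol no lower member is named. For the reaction energy in free energy the calculation returns -32.0 kcal/mol for the methoxy member and -30.2 kcal/mol for the methyl member; the two differ by 1.8 kcal/mol, with the methoxy member the lower. Subtracting the methoxy member's reaction energy from the methyl member's gives the energy of a formal exchange: the methyl member's reaction forwards, the methoxy member's backwards. The methoxy member's reaction energy shifts by +17.4 kcal/mol between electronic energy and free energy; the methyl member's shifts by +18.2 kcal/mol; with its sign, the difference is +1.0 kcal/mol before and +1.8 kcal/mol after the change, 0.8 kcal/mol apart. For 1,131 pairs from 621 reactions of the class, this change of the kind of energy shifts a reaction energy by 17.4 kcal/mol and the difference within a pair by 0.7 kcal/mol, median sizes; in eight pairs out of ten the difference changes by at most 1.4 kcal/mol; 879 pairs can be ranked in electronic energy, and in free energy the ranking is unchanged in 802, reversed in none and lost, as too close, in 77; this pair was itself counted. Looking ahead to the next pair of this class, the difference in free energy can be put equal to the one in electronic energy, a rule that is off by 1.4 kcal/mol or less eight times out of ten; in 802 of the 879 ranked pairs the lower member stays the same; for a single reaction energy the median shift is 17.4 kcal/mol, two times the difference's 0.7 kcal/mol or more; what is measured is the change of the kind of energy, not the error of the harmonic treatment. Carried over unchanged, this pair's difference would be off by 0.8 kcal/mol, within the 1.4 kcal/mol allowed; in electronic energy no lower member can be named, while in free energy the methoxy member lies lower.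

How often such an estimate holds was counted on some computed cases of the class; for further cases it may hold less often.

B3LYP-D3(BJ)/def2-SVP puts the electronic reaction energies too high: on the same geometries ωB97M-V/def2-TZVP gives -57.7 kcal/mol for the methoxy member and -57.3 kcal/mol for the methyl member.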